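The forecaster saw the structures, the bonds that change, the level, the medium and what was asked; it saw no number of the calculation. The reaction as drawn: `c1(ccc(cc1)[C@@H](c1cc(C)ns1)[N:2]1CCCCC1)C(C)C.C([CH2:3][Br:1])=C>>c1(ccc(cc1)[C@@H](c1snc(c1)C)[N+:2]1(CCCCC1)[CH2:3]C=C)C(C)C.[Br-:1]`. The drawing shows an SN2 attack on an alkyl halide by a tertiary amine. N2-C3 forms and C3-Br1 breaks. In the product N2 carries a formal positive charge, and bromide stands apart as the anion.

Now the forecaster's reasoning, kept short for later reference. The forecaster reasoned that two neutral partners would become a cation and an anion, with only their mutual attraction to stabilise the separating charge. It expected the vinyl group next to C3 to lower the barrier through overlap with the orbital developing at C3. The forecaster thought that bromide should be a good leaving group and that a tertiary aliphatic amine should be a strong donor. Against this, it expected the large groups on N2 to oppose the approach of C3. The forecaster thought that the heteroaryl group should slightly reduce the nucleophilicity of N2. The forecaster argued that attractive contacts between the partners would be lost at the ordered transition state, and that this would add to the barrier. For the geometry, the forecaster judged that C3-Br1 should be strongly stretched at the transition state. It expected N2-C3 to remain fairly long there, with the large groups on N2 keeping the two atoms apart.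

On to the calculation. Energies are gas-phase free energy (1 atm, 298 K, Grimme's treatment of low modes), measured from the two partners' complex, save where noted. The source of both geometries and energies is OrbMol v2, which is a neural network potential.

The energy comes first: the computation shows a barrier that comes to 30.9 kcal/mol. The blind guess of 25.0 kcal/mol for the barrier ended up 5.9 kcal/mol too low. The barrier comes from one initial conformer.

Next, the bonding at the transition state. GFN2-xTB supplied both the charges and the Wiberg bond orders. The two changing bonds show an N2-C3 bond order of 0.29 at the saddle and a C3-Br1 bond order of 0.49. The three reacting atoms are arranged with N2-C3-Br1 at 156° at the saddle point.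

The forming bond comes out with N2-C3 measuring 1.52 Å at the path's product end and N2-C3 at 2.08 Å at the saddle point. The forecast of 2.10 Å for N2-C3 turned out 0.02 Å too long.

For the breaking bond, the optimised structures have C3-Br1 of length 1.96 Å in the path's first minimum and C3-Br1 at 2.52 Å at the saddle. The guess of 2.50 Å for C3-Br1 proved 0.02 Å too short. The potential approximates ωB97M-V with def2-TZVPD.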